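`CN(C)[C:8]([O:5][CH2:4][C:2](OC(F)(F)F)=[CH2:3])=[S:1]`

You have S1-C3 to make and O5-C4 to break; here is the reaction as drawn: `CN(C)[C:8]([O:5][CH2:4][C:2](OC(F)(F)F)=[CH2:3])=[S:1]>>CN(C)[C:8](=[O:5])[S:1][CH2:3][C:2](OC(F)(F)F)=[CH2:4]`. As drawn, from left to right, this step is a [3,3] rearrangement of an O-allylic thiono compound to the S-allylic thiolo compound, drawn as one step.

What stands on the left? The reactant has a central carbon, C8, with a double bond to S1 and a single bond to O5. From O5 an allylic chain runs on: C4 is a methylene carbon joined to C2, and C2 has a double bond to the methylene end C3. And on the right? In the product, C8 has its double bond to O5 and its single bond to S1, and the allylic chain hangs on the sulfur: S1 is joined to C3, C3 to C2, and C2 has a double bond to C4.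

Which bonds are new, and which are gone? S1-C3 forms and O5-C4 breaks. Around C8, C8-O5 rises to a double bond and S1-C8 drops to a single bond. In the chain, C4-C2 rises to a double bond and C2-C3 drops to a single bond.

What else sits at the reacting atoms? C8 carries a dimethylamino group, C2 carries a trifluoromethoxy group, and C3 and C4 each carry two hydrogens.

By reaction energy is meant the difference between the reactant and the product, each at its lowest located minimum; electronic energies in the gas phase are used throughout; both levels are run on one set of geometries, from B3LYP-D3(BJ)/def2-SVP. At B3LYP-D3(BJ)/def2-SVP this step's reaction energy is -11.6 kcal/mol; at ωB97M-V/def2-TZVP it is -13.3 kcal/mol; the shift is -1.7 kcal/mol. Within the class, over 344 counted steps, the same change of level shifts the reaction energy by -1.3 kcal/mol in the median, by -1.9 kcal/mol to -0.8 kcal/mol in eight of ten; this step, one of those counted, lies inside that span. On a further step of the class, its reaction energy at B3LYP-D3(BJ)/def2-SVP less 1.3 kcal/mol stands for the one at ωB97M-V/def2-TZVP, usually to within 0.6 kcal/mol, that span's farthest reach from its median; what the margin covers is the shift's spread among the counted steps, not the error of either level. Applied to this step, the rule turns -11.6 kcal/mol into -12.9 kcal/mol (less 1.3 kcal/mol), against -13.3 kcal/mol at ωB97M-V/def2-TZVP; the difference, 0.4 kcal/mol, is inside the margin.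

How often such an estimate holds was counted on some computed cases of the class; for further cases it may hold less often.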